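Picture the forecaster looking at two pi bonds and a four-membered ring that has to close. The forecaster thought that a symmetric closure of two such bonds would be disfavoured, so it expected the two new bonds to form unevenly. Let us follow that reasoning, and then see what the calculation makes of it.

What do the drawn structures tell you? The whole step is `C[C:9](O)=[O:2].C[C:1](N)=[CH2:6]>>C[C@@:9]1(O)[O:2][C@:1](C)(N)[CH2:6]1`. For the names, partner A is `[CH2:6]=[C:1](C)N`, which bears C1 and C6, and partner B is `C[C:9](=[O:2])O`, which bears O2 and C9. Two new bonds are needed: C9-C6 forms and O2-C1 forms, and the four reacting atoms make up the ring. The amino group stands on C1, and the hydroxyl group stands on C9.

The forecaster reasoned that the amino group would push electron density onto C6. It reasoned that C9 would be the electrophilic end, so C6 should reach for C9 at the start. Positive character was expected to build at C1 and negative character at O2, and only then would O2 swing in toward C1. The forecaster therefore expected a partly made carbon-carbon bond at the saddle point, and it expected the carbon-oxygen contact to remain long. On the energy, the forecaster argued that the acid should be a poorly activated electrophile and that the small ring should cost something, while the push of the amino group should help. With one bond advanced and the other not, the forecaster judged that the saddle point would lie between the two ends of the path.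

Now the calculation. How does the path run? Here the path runs in one stage, and along the path C9-C6 changes before O2-C1. At the saddle point the calculation gives 1.73 Å for C9-C6 and 2.27 Å for O2-C1 at the transition state. For comparison, it gives C9-C6 at 1.55 Å at the product end of the path and O2-C1 at 1.47 Å.

How far has each bond come? One convention is needed here: bond orders are Wiberg bond orders in the IAO basis and charges are IAO charges, at B3LYP-D3(BJ)/def2-SVP. By that measure, the bond order of C9-C6 at the transition state, 0.69, is larger than that of O2-C1, 0.12. In terms of progress, C9-C6 stands at 72% of its change in bond order at the transition state, while O2-C1 stands at 14% of its change in bond order. And where does the charge go? On the oxygen the calculation finds a charge of -0.47 e on O2 at the reactant end of the path and then a charge of -0.74 e on O2 at the transition state. On the carbon that bears the amino group it finds a charge of 0.14 e on C1 at the reactant end of the path and then a charge of 0.34 e on C1 at the transition state.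

How high is the climb? You need the convention for energies now: what follows is electronic energy at ωB97M-V/def2-TZVP on geometries from B3LYP-D3(BJ)/def2-SVP in the gas phase wherever nothing else is named, with each barrier counted from the complex of the two partners. The calculation gives a barrier of 41.0 kcal/mol in electronic energy above the complex of the two partners at ωB97M-V/def2-TZVP//B3LYP-D3(BJ)/def2-SVP in the gas phase. For the whole step it gives a reaction energy of 7.6 kcal/mol in electronic energy between the minima at the two ends of the path at ωB97M-V/def2-TZVP//B3LYP-D3(BJ)/def2-SVP in the gas phase. What does bending the two molecules cost? On that count, the electronic distortion energy of partner B at B3LYP-D3(BJ)/def2-SVP in the gas phase, 36.3 kcal/mol, is larger than that of partner A, 15.3 kcal/mol.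

That leaves the guesses, one at a time. On the carbon-carbon distance, the blind forecast of 2.05 Å for C9-C6 at the transition state came out 0.32 Å too long. On the carbon-oxygen distance, the forecast of 2.35 Å for O2-C1 came out 0.08 Å too long, which counts as a hit. On the place of the saddle point along the path, the blind forecast that the transition state would be central holds: the saddle point is central. On the energy, the blind forecast of 30.0 kcal/mol for the barrier in electronic energy above the complex of the two partners at ωB97M-V/def2-TZVP//B3LYP-D3(BJ)/def2-SVP in the gas phase came out 11.0 kcal/mol too low.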